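Question: how high is the barrier for the exo addition of `C=C/C=C/C` to `O=C1C=CC(=O)C(F)=C1`, and from where and in what kind of energy is it counted?

Start with the structures as drawn. In the diene `C/[CH:9]=[CH:6]/[CH:5]=[CH2:1]`, C9 bears a methyl group and C1 is a plain methylene end. In the quinone `O=C1C=C(F)C(=O)[CH:2]=[CH:4]1`, C2 and C4 each sit next to a carbonyl group, and the fluorine stands on the other double bond of the ring. C1-C2 forms and C9-C4 forms, giving `C[C@H:9]1[CH:6]=[CH:5][CH2:1][C@@H:2]2C(=O)C(F)=CC(=O)[C@@H:4]21`. C1-C5, C6-C9 and C2-C4 each drop to a single bond, and C5-C6 rises to a double bond. At the transition state the reacting atoms form a ring of six atoms, and the approach is exo.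

The forecaster reasoned that the two carbonyl groups pull electron density from the reacting double bond of the quinone, and that the remote fluorine adds to this pull. It reasoned that the methyl group makes the diene a readier partner. With such a pairing the barrier was expected to be moderate. The forecaster argued that two sigma bonds are bought with two pi bonds, so the reaction should release energy. It thought that the quinone gives up some conjugation on the way.

A convention comes before any energy: unless something else is named, an energy here is an electronic energy at ωB97M-V/def2-TZVP on geometries from B3LYP-D3(BJ)/def2-SVP in the gas phase, and a barrier is counted from the separated molecules. For the saddle point the calculation finds a barrier in electronic energy above the separated molecules at ωB97M-V/def2-TZVP//B3LYP-D3(BJ)/def2-SVP in the gas phase that comes to 14.5 kcal/mol. On the barrier: the blind forecast of 13.5 kcal/mol for the barrier in electronic energy above the separated molecules at ωB97M-V/def2-TZVP//B3LYP-D3(BJ)/def2-SVP in the gas phase lies 1.0 kcal/mol under the calculated value and counts as a hit. The product side closes with a -43.8 kcal/mol reaction energy in electronic energy between the separate, relaxed molecules of the two sides at ωB97M-V/def2-TZVP//B3LYP-D3(BJ)/def2-SVP in the gas phase. The blind forecast of -31.0 kcal/mol for the reaction energy in electronic energy between the separate, relaxed molecules of the two sides at ωB97M-V/def2-TZVP//B3LYP-D3(BJ)/def2-SVP in the gas phase lies 12.8 kcal/mol over the calculated value.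

Now the kind of energy. Zero-point energy is the vibrational energy that a molecule keeps even in its lowest vibrational state. Including it leads to a barrier in electronic energy with zero-point energy above the separated molecules at ωB97M-V/def2-TZVP//B3LYP-D3(BJ)/def2-SVP in the gas phase that comes to 16.5 kcal/mol. The next kind is a barrier in enthalpy above the separated molecules at ωB97M-V/def2-TZVP//B3LYP-D3(BJ)/def2-SVP in the gas phase that comes to 15.5 kcal/mol. With thermal and entropy terms one reaches a barrier in free energy (harmonic, 1 atm) above the separated molecules at ωB97M-V/def2-TZVP//B3LYP-D3(BJ)/def2-SVP in the gas phase that comes to 30.2 kcal/mol. Treating the low modes differently yields a barrier in free energy (low modes after Grimme, 1 atm) above the separated molecules at ωB97M-V/def2-TZVP//B3LYP-D3(BJ)/def2-SVP in the gas phase that comes to 30.7 kcal/mol. A change of standard state leaves a barrier in free energy (low modes after Grimme, 1 M) above the separated molecules at ωB97M-V/def2-TZVP//B3LYP-D3(BJ)/def2-SVP in the gas phase that comes to 28.8 kcal/mol.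

Finally the starting point of the count. The two partners form a complex, and from it the same saddle point has a barrier in electronic energy above the complex of the two partners at ωB97M-V/def2-TZVP//B3LYP-D3(BJ)/def2-SVP in the gas phase that comes to 18.6 kcal/mol. In free energy this zero comes with a barrier in free energy (low modes after Grimme, 1 atm) above the complex of the two partners at ωB97M-V/def2-TZVP//B3LYP-D3(BJ)/def2-SVP in the gas phase that comes to 21.1 kcal/mol.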